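Bonds to track in `Cl[C:9]1=[CH:6][CH:8]=[CH:11][CH2:5][CH2:4]1.O=C1OC(=O)[CH:1]=[CH:13]1>>Cl[c:9]1[cH:6][cH:8][cH:11][cH:5][cH:4]1.O=C1OC(=O)[CH2:1][CH2:13]1`: H5-C13 and H4-C1 form, H5-C5 and C4-H4 break. The step drawn here, read from left to right, is a transfer of two hydrogens from a dihydroarene to an alkene, drawn as one step. On the left stands `Cl[C:9]1=[CH:6][CH:8]=[CH:11][CH2:5][CH2:4]1`, a chlorocyclohexadiene: a six-membered carbon ring with chlorine on C9, double bonds C9-C6 and C8-C11, and two neighbouring methylene carbons, C5 and C4. C4 is bonded to C9, and C5 is bonded to C11. Its partner is `O=C1[CH:13]=[CH:1]C(=O)O1`, maleic anhydride: a five-membered ring of four carbons and one oxygen, with two carbonyl groups. C1 and C13 are joined by the ring's carbon-carbon double bond; each carries one hydrogen and is bonded to a carbonyl carbon. H5 passes from C5 to C13, and H4 passes from C4 to C1. On the right, `Cl[c:9]1[cH:6][cH:8][cH:11][cH:5][cH:4]1` is chlorobenzene: C5 and C4 carry one hydrogen each, and C5-C4 is a bond of the benzene ring. The other product, `O=C1[CH2:13][CH2:1]C(=O)O1`, is succinic anhydride: C13-C1 drops to a single bond, and C1 and C13 are methylene carbons. One set of geometries, optimised at B3LYP-D3(BJ)/def2-SVP, serves both levels; a reaction energy is the difference between the separate, relaxed molecules of the two sides; all energies are electronic energies in the gas phase. The reaction energy of this step is -37.3 kcal/mol at M06-2X/def2-TZVP, -36.8 kcal/mol at ωB97M-V/def2-TZVP; that is a shift of +0.5 kcal/mol. For this class (42 counted steps), the shift has its median at +0.6 kcal/mol; +0.4 kcal/mol to +0.8 kcal/mol holds eight of ten; this step, one of those counted, lies inside that span. On a further step of the class, the reaction energy at ωB97M-V/def2-TZVP is estimated as the one at M06-2X/def2-TZVP plus 0.6 kcal/mol, allowing 0.2 kcal/mol, as far as that span reaches from the median; that margin is on the change of level alone. On this step: -37.3 kcal/mol plus 0.6 kcal/mol gives -36.7 kcal/mol; the value computed at ωB97M-V/def2-TZVP is -36.8 kcal/mol; the difference, 0.1 kcal/mol, is inside the margin.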